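Let us put the step on the board and look at it for a while: `CCC[N@@H+:10]([C@H]1CCN(c2nc3c(cc2F)c(=O)c(C(=O)O)cn3CC)C1)[C@:4](Oc1ccccc1)(OC(C)(C)C)[O-:9].c1[nH:6][c:5](ccc1)=[O:8]>>n1(CC)cc(C(=O)O)c(c2cc(F)c(nc12)N1CC[C@H]([N:10](CCC)[C@@:4](OC(C)(C)C)(Oc2ccccc2)[OH:9])C1)=O.[c:5]1([n:6]cccc1)[OH:8]`

The forecaster pictured the pyridone spanning the substrate, with H6 aimed at O9 and O8 ready to accept H10 from N10.

What happens here is a proton relay via 2-pyridone that turns a zwitterionic tetrahedral adduct into the neutral one.

We can read the charges off the drawing. N10 carries the positive charge and H10, and it is bonded to C4. C4 holds O9, which carries the negative charge, along with a phenoxy and a tert-butoxy group. In the pyridone, H6 sits on N6 and O8 is double-bonded to C5. In the products, N10 is a neutral nitrogen, O9 carries the former H6, and O8 carries the former H10. Two bonds form, O9-H6 and H10-O8, and two break, N10-H10 and N6-H6.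

What about the energy cost? The forecaster argued that little heavy-atom motion would be needed. It expected the main cost to lie in compressing the ring and moving the protons. It thought that zero-point loss in the transferring modes might bring the free energy barrier down further.

And the look of the transition state? The forecaster reasoned that O9 should remain a strong base despite the two oxygen substituents on C4. It reasoned that O9 should pull H6 first because the pyridone hydrogen would be relatively acidic. H10 was thought to move from N10 to O8 afterwards, as electron density built up on O8. The forecaster expected H6 to be largely delivered to O9 in the transition structure. It expected H10 to be only partly transferred, with H10-O8 clearly stretched.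

Now we turn to the calculation. The energies and structures come from a neural network potential, OrbMol v2. Before any energy goes on the board: values are gas-phase free energy (low modes after Grimme, at 298 K and 1 atm), measured from the minimum at the start of the path, where nothing else is named; in that minimum the molecules form a single complex.

How high is the climb? It comes out as a 4.7 kcal/mol barrier. The blind guess of 3.0 kcal/mol for the barrier came out 1.7 kcal/mol too low. For the balance of the whole step, we write down a reaction energy that comes to 0.3 kcal/mol from one end of the path to the other, the products lying together as one complex. The path started from a single starting conformer.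

Next comes the geometry, and we begin with the two bonds that break. The reactant has N10-H10 at 1.04 Å at the path's start, beside N6-H6 measuring 1.05 Å at the reactant end of the path. Moving to the saddle point, N6-H6 in the transition structure, 1.51 Å, is longer than N10-H10, 1.15 Å. We can also put bond orders beside these lengths: GFN2-xTB supplied the Wiberg bond orders. The saddle point carries a bond order of 0.60 for N10-H10 at the transition state, along with a bond order of 0.21 for N6-H6. Around the two oxygens of the relay, the calculation finds a bond order of 1.08 for C4-O9 and a bond order of 1.34 for O8-C5.

Now for the two bonds that form. The product side gives us O9-H6 at 0.99 Å in the path's last minimum, and beside it H10-O8 at 1.00 Å at the path's product end. On the substrate side of the saddle point we find a bond order of 0.64 for O9-H6 in the transition structure, and the computed structure has O9-H6 of length 1.06 Å at the saddle point. The forecast of 1.12 Å for O9-H6 lay 0.06 Å too long.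

That leaves O8, the oxygen of the pyridone, where the saddle point shows a bond order of 0.28 for H10-O8, with H10-O8 measuring 1.38 Å at the saddle point. The guess of 1.35 Å for H10-O8 proved 0.03 Å too short. The potential imitates ωB97M-V in def2-TZVPD. One shift fitted to DFT on like steps lowered the energy of the saddle point by three tenths of a kcal/mol.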